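`C[C:9](C)=[CH2:1].[H]/N=N/[CH2:4][CH3:7]`

At the saddle point the reacting atoms C4, H4, C9, C1, H7 and C7 form a ring of six atoms, and every bond that changes lies in that ring. The two molecules that meet are the alkene `C[C:9](C)=[CH2:1]` and the ethyl-substituted diazene `[H]/N=N/[CH2:4][CH3:7]`. In the alkene, C9 carries two methyl groups and is joined by a double bond to the methylene end C1. In the diazene, C4 is bonded to nitrogen, to H4 and to C7, and C7 is the methyl carbon that holds H7. The step hands two hydrogen atoms from one molecule to the other. H4-C4 breaks and C9-H4 forms. H7-C7 breaks and C1-H7 forms. C4-C7 rises to a double bond, and C9-C1 drops to a single bond. The products are the vinyl diazene `[H]/N=N/[CH:4]=[CH2:7]` and the alkane `C[CH:9](C)[CH3:1]`. On each side of the equation there is one carbon-carbon double bond, and the nitrogen-nitrogen double bond is drawn the same on both sides.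

The saddle point and the minima on both sides were optimised at B3LYP-D3(BJ)/def2-SVP in the gas phase; every other level enters as a single point on those structures. Two questions are open. How high is the barrier for passing two hydrogen atoms across the ring? What does each level make of the energy balance between the two sides?

As a convention, energies are given in electronic energy at B3LYP-D3(BJ)/def2-SVP in the gas phase, unless something else is named, and a barrier is counted from the separated molecules. For the climb to the saddle point, the barrier in electronic energy above the separated molecules in the gas phase, always with the saddle point and the minima on both sides as optimised at B3LYP-D3(BJ)/def2-SVP, comes to 40.3 kcal/mol at B3LYP-D3(BJ)/def2-SVP, 46.4 kcal/mol at B3LYP/def2-SVP, 50.1 kcal/mol at M06-2X/def2-TZVP and 51.1 kcal/mol at ωB97M-V/def2-TZVP.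

Now the reaction energies. The geometry's own level yields a reaction energy in electronic energy between the separate, relaxed molecules of the two sides at B3LYP-D3(BJ)/def2-SVP in the gas phase that comes to -0.3 kcal/mol. The second level of the series has a reaction energy in electronic energy between the separate, relaxed molecules of the two sides at B3LYP/def2-SVP//B3LYP-D3(BJ)/def2-SVP in the gas phase that comes to 0.0 kcal/mol. Next stands a reaction energy in electronic energy between the separate, relaxed molecules of the two sides at M06-2X/def2-TZVP//B3LYP-D3(BJ)/def2-SVP in the gas phase that comes to 1.0 kcal/mol. The series closes with a reaction energy in electronic energy between the separate, relaxed molecules of the two sides at ωB97M-V/def2-TZVP//B3LYP-D3(BJ)/def2-SVP in the gas phase that comes to 1.1 kcal/mol.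

What remains is the distance of each single-point barrier from that of the geometry's own level, taken in the same order of levels. To begin, going from B3LYP-D3(BJ)/def2-SVP to B3LYP/def2-SVP//B3LYP-D3(BJ)/def2-SVP, in electronic energy in the gas phase, raises the barrier, counted from the separated molecules, by 6.1 kcal/mol. Then, going from B3LYP-D3(BJ)/def2-SVP to M06-2X/def2-TZVP//B3LYP-D3(BJ)/def2-SVP, in electronic energy in the gas phase, raises the barrier, counted from the separated molecules, by 9.8 kcal/mol. Finally, going from B3LYP-D3(BJ)/def2-SVP to ωB97M-V/def2-TZVP//B3LYP-D3(BJ)/def2-SVP, in electronic energy in the gas phase, raises the barrier, counted from the separated molecules, by 10.8 kcal/mol.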